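Start with what is drawn. The reactant `O=[C:7]1[CH2:5]/[C:3](=C\OC(F)(F)F)[O:8]1` is a four-membered lactone ring. C7 is the ring carbonyl carbon, C5 is the ring methylene next to it, and O8 is the ring oxygen. C3 lies between C5 and O8 and also carries a double bond to a carbon outside the ring. That outer carbon bears a trifluoromethoxy group.

The products are `[CH2:5]=[C:7]=O` and `[O:8]=[C:3]=COC(F)(F)F`, so the ring is split across. C5-C3 breaks and C7-O8 breaks. In the drawings C5-C7 rises to a double bond, and O8-C3 rises to a double bond as well. One molecule turns into two, each with a carbonyl group cumulated onto a carbon-carbon double bond.

How high is the saddle point for this splitting? And how far does the answer depend on the kind of energy quoted and on the point from which the count begins?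

A convention comes before any number: the level is ωB97M-V/def2-TZVP//B3LYP-D3(BJ)/def2-SVP in the gas phase and the energies are given in electronic energy, unless something else is named; a barrier is counted from the reactant at its lowest located minimum. For the opening of this ring the calculation finds a barrier of 44.4 kcal/mol in electronic energy above the reactant at its lowest located minimum at ωB97M-V/def2-TZVP//B3LYP-D3(BJ)/def2-SVP in the gas phase.

Now the kind of energy, taken rung by rung. With the vibrations included at their ground level, going from electronic energy to electronic energy with zero-point energy at B3LYP-D3(BJ)/def2-SVP in the gas phase lowers the barrier, counted from the reactant at its lowest located minimum, by 2.7 kcal/mol. Thermal terms come next: going from electronic energy to enthalpy at B3LYP-D3(BJ)/def2-SVP in the gas phase lowers the barrier, counted from the reactant at its lowest located minimum, by 2.4 kcal/mol. On the free-energy rung the computed value is a barrier of 41.7 kcal/mol in free energy (harmonic, 1 atm) above the reactant at its lowest located minimum at ωB97M-V/def2-TZVP//B3LYP-D3(BJ)/def2-SVP in the gas phase. Changing the standard state leaves a barrier of 41.7 kcal/mol in free energy (harmonic, 1 M) above the reactant at its lowest located minimum at ωB97M-V/def2-TZVP//B3LYP-D3(BJ)/def2-SVP in the gas phase.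

The starting point of the count is a separate matter. Following the path back from the saddle point ends in a minimum of its own, and counting from there yields a barrier of 44.6 kcal/mol in electronic energy above the minimum at the reactant end of the path at ωB97M-V/def2-TZVP//B3LYP-D3(BJ)/def2-SVP in the gas phase.

One refinement remains, the handling of the soft vibrations. In the treatment after Grimme the entropy of each vibration is placed between that of a harmonic oscillator and that of a free rotor, moving toward the rotor as the vibration gets softer, while zero-point energy and enthalpy stay harmonic. Treated this way, the ring opening has a barrier of 41.7 kcal/mol in free energy (low modes after Grimme, 1 atm) above the reactant at its lowest located minimum at ωB97M-V/def2-TZVP//B3LYP-D3(BJ)/def2-SVP in the gas phase.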